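Student: When this ring gives off carbon monoxide, which bonds go, and how high is the barrier?

Tutor: Let us take it slowly and begin with the drawing. The step as drawn is `C[C:8]1=[C:1]([N+](=O)[O-])[C:2](=[O:5])[C:6](=[O:3])[O:10]1>>C[C:8]([C:1]([N+](=O)[O-])=[C:2]=[O:5])=[O:10].[C-:6]#[O+:3]`. The reactant is a ring of five atoms. C8 carries a methyl group and is joined by a double bond to C1, and C1 carries the nitro group. The methyl group and the nitro group thus stand on the two ends of the ring double bond, and the bonds that tie them to the ring are absent from the list of bonds that change. C2 is a ring carbonyl carbon bearing O5. C6 is a second carbonyl carbon bearing O3, and it is bonded to C2 and to the ring oxygen O10, which closes the ring at C8.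

As drawn, from left to right, this step is a loss of carbon monoxide from a furan-2,3-dione to an alpha-oxoketene.

The two products are `C[C:8](=[O:10])[C:1](=[C:2]=[O:5])[N+](=O)[O-]` and `[C-:6]#[O+:3]`. As drawn, two bonds break, O10-C6 and C6-C2, and these are the two bonds that hold C6 in the ring. O3 stays on C6, C6-O3 rises from a double to a triple bond, and this pair leaves as carbon monoxide. In the drawn organic product, O10-C8 rises to a double bond, C1-C8 drops to a single bond, and C2-C1 rises to a double bond. C8 keeps its methyl group, C1 keeps the nitro group, and C2 stands between C1 and O5 as the central carbon of the ketene.

Two conventions are needed for the numbers. For the bonds, by bond order is meant the Wiberg bond order in the IAO basis. For the energies, barriers are counted from the minimum at the reactant end of the path; unless something else is named they are given in electronic energy, in the gas phase, at B3LYP-D3(BJ)/def2-SVP.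

Now look at C6 and its two bonds to the ring: at 1% of the stretch of the path in which the bonds change the electronic energy at B3LYP-D3(BJ)/def2-SVP in the gas phase is 3.2 kcal/mol above the minimum at the reactant end of the path, with O10-C6 at 1.48 Å (bond order 0.85), C6-C2 at 1.62 Å (0.83).

How high does the path go? The calculation gives a barrier of 27.3 kcal/mol in electronic energy above the minimum at the reactant end of the path at B3LYP-D3(BJ)/def2-SVP in the gas phase. Beside it stands a barrier of 26.5 kcal/mol in electronic energy above the minimum at the reactant end of the path at ωB97M-V/def2-TZVP//B3LYP-D3(BJ)/def2-SVP in the gas phase.

Where does the transition state lie? The transition state lies at 56% of the stretch of the path in which the bonds change. Judged by how far the bond changes have come, the transition state is late, and the path runs in one stage.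

At what point of the path does each of the two breaking bonds reach the middle of its change? O10-C6 is half changed at 26% of the stretch of the path in which the bonds change, and C6-C2 is half changed at 42% of that stretch.

Return to C6 once more: at 99% of the stretch of the path in which the bonds change the electronic energy at B3LYP-D3(BJ)/def2-SVP in the gas phase is 23.5 kcal/mol above the minimum at the reactant end of the path, with O10-C6 at 2.48 Å (bond order 0.07), C6-C2 at 2.73 Å (0.04). The point at 99% of that stretch is not the path's end: its energy stands 7.2 kcal/mol above the minimum at the product end of the path. The step has a reaction energy of 16.3 kcal/mol in electronic energy between the minima at the two ends of the path at B3LYP-D3(BJ)/def2-SVP in the gas phase.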